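Here is the problem as it is set. Take the step `O=[C:1]([O:3][CH2:6][C:7]#[N:8])[NH2:5]>>[N:8]1=[C:7]([NH2:5])[CH2:6]1.O=[C:1]=[O:3]`, in which one molecule falls into two. How high is the barrier, and what is the reaction energy? The convention of the answer is this: the level is B3LYP-D3/TZVP in the gas phase and the energies are given in electronic energy, unless something else is named; a barrier is counted from the reactant as the data set optimised it on its own. The RGD1 data set gives the energies, at B3LYP-D3/TZVP; ours, on the set's geometries, are the bond orders and charges, at B3LYP-D3(BJ)/def2-SVP; the set assigned the saddle point to this reaction with a trained classifier, and it reports no path followed from it at a DFT level.

Now read the structures with me. In the reactant `O=[C:1]([O:3][CH2:6][C:7]#[N:8])[NH2:5]`, the carbonyl carbon C1 carries the amino nitrogen N5 and the oxygen O3. O3 is bonded to the methylene carbon C6, and C6 carries the cyano group made of C7 and N8. On the product side you find carbon dioxide, `O=[C:1]=[O:3]`, and a three-membered ring, `[N:8]1=[C:7]([NH2:5])[CH2:6]1`, built of C6, C7 and N8, with the amino group on C7.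

Which bonds must change? Compare the two drawings. C1-N5 breaks and C6-O3 breaks, and that sets carbon dioxide apart. N5-C7 forms, which puts the amino group on the cyano carbon. C6-N8 forms, which gives the small ring. What kind of transition state does that make? Count the reacting atoms round: C1, O3, C6, C7, N8 and N5 form a ring of six atoms.

What would you expect before any number? A forecaster who saw only the structures reasoned that the amino group is conjugated with the carbonyl group, so that breaking C1-N5 should be costly. It thought the cyano group a weak partner for a neutral nitrogen. It reasoned that the linear cyano group would have to bend severely to enter a small ring, and that nothing in the reactant would be prepared for this. The forecaster concluded that bond breaking should be advanced and ring closure should be little advanced at the transition state. It therefore expected C1-N5 to be well stretched there, and it expected N5-C7 to be somewhat longer than that. For four bonds changing at once toward such a ring, the forecaster expected a very high barrier, which the release of carbon dioxide would offset only in part.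

Now to the saddle point itself. How long are the four bonds there? The calculation gives 1.55 Å for N5-C7 and 2.19 Å for C6-N8 and 2.02 Å for C6-O3 and 1.71 Å for C1-N5 at the transition state. On the new bond to the amino nitrogen: the forecast of 2.10 Å for N5-C7 is 0.55 Å longer than the calculated value. On the bond between carbonyl carbon and amino nitrogen: the forecast of 2.05 Å for C1-N5 is 0.34 Å longer than the calculated value.

How far has each bond come? A word on the terms is needed here: the bond orders are of Wiberg's kind, in the IAO basis and the charges are IAO charges, at B3LYP-D3(BJ)/def2-SVP on the data set's geometries. For the two forming bonds, the bond order of N5-C7 at the transition state, 0.76, is larger than that of C6-N8, 0.45. For the two breaking bonds, the bond order of C6-O3 at the transition state, 0.31, is smaller than that of C1-N5, 0.61. Counted as shares of each bond's change, N5-C7 has made 61% of its change in bond order at the transition state, and C6-N8 has made 46% of its change in bond order. Likewise C6-O3 has made 67% of its change in bond order, and C1-N5 has made 48% of its change in bond order. Where does that place the saddle point? You can read it from the mean: on average the four forming and breaking bonds stand at 56% of their change in bond order, and the saddle point is central.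

What about the cyano group and the carbon dioxide in the making? The calculation gives a bond order of 2.16 for C7-N8 at the transition state and a bond order of 1.50 for C1-O3.

That leaves the energies. How high is the climb? The calculation gives a barrier in electronic energy at B3LYP-D3/TZVP in the gas phase (above the reactant as the data set optimised it on its own) that comes to 78.1 kcal/mol. On the height: the blind forecast of 72.0 kcal/mol for the barrier in electronic energy at B3LYP-D3/TZVP in the gas phase (above the reactant as the data set optimised it on its own) lies 6.1 kcal/mol under the calculated value. And the two sides against each other? The calculation gives a reaction energy in electronic energy at B3LYP-D3/TZVP in the gas phase (between the molecules of the two sides, each as the data set optimised it on its own) that comes to 24.4 kcal/mol. For the way back, from the ring and carbon dioxide, it gives a 53.7 kcal/mol reverse barrier in electronic energy at B3LYP-D3/TZVP in the gas phase (above the separate products, each as the data set optimised it on its own).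

In short: a barrier of 78.1 kcal/mol in electronic energy at B3LYP-D3/TZVP in the gas phase (above the reactant as the data set optimised it on its own); a reaction energy of 24.4 kcal/mol in electronic energy at B3LYP-D3/TZVP in the gas phase (between the molecules of the two sides, each as the data set optimised it on its own).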